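I start with the two molecules as drawn. One is `Cl[C:9]#[N+:1][O-:2]`: a chlorine on C9, then C9 joined to N1, then O2 at the end. N1 carries the formal plus, O2 the formal minus. The other is `O=C1CCC[C:8](Cl)=[CH:3]1`: a six-membered ring with a ketone. C3 stands next to the carbonyl carbon and bears a hydrogen. C8 is joined to C3 by the double bond and bears a chlorine.

Now the product, `O=C1CCC[C@:8]2(Cl)[C:9](Cl)=[N:1][O:2][C@H:3]12`. I read off what must happen. C9-C8 forms. O2-C3 forms. C8-C3 drops to a single bond. C9-N1 goes from the drawn triple bond to a double bond. The result is a new five-membered ring joined to the old six-membered one along two shared carbons. At the saddle point the reacting atoms form a ring of five atoms: C9, N1, O2, C3, C8. I commit to that.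

The geometries come from B3LYP-D3(BJ)/def2-SVP in the gas phase: the saddle point and the minima on both sides. Every other level is a single point on those geometries.

What is open? How high is the barrier? How does the number differ from level to level? Before any energy, the convention: unless something else is named, an energy here is an electronic energy at B3LYP-D3(BJ)/def2-SVP in the gas phase, and a barrier is counted from the separated molecules.

I take the shifts before the barriers. I begin with the dispersion term: at B3LYP-D3(BJ)/def2-SVP, in electronic energy, the D3(BJ) dispersion term lowers the barrier, counted from the separated molecules, by 9.1 kcal/mol. Next comes the neighbouring hybrid with the same basis set: in electronic energy in the gas phase, the change from B3LYP-D3(BJ)/def2-SVP to PBE0-D3(BJ)/def2-SVP//B3LYP-D3(BJ)/def2-SVP moves the barrier, counted from the separated molecules, by 0.8 kcal/mol, which counts as about the same. I stay with that basis set for the next level: in electronic energy in the gas phase, the change from B3LYP-D3(BJ)/def2-SVP to ωB97X-D/def2-SVP//B3LYP-D3(BJ)/def2-SVP raises the barrier, counted from the separated molecules, by 5.3 kcal/mol. Then a different basis set: in electronic energy in the gas phase, the change from B3LYP-D3(BJ)/def2-SVP to M06-2X/6-311+G(d,p)//B3LYP-D3(BJ)/def2-SVP raises the barrier, counted from the separated molecules, by 5.1 kcal/mol. One level remains: in electronic energy in the gas phase, the change from B3LYP-D3(BJ)/def2-SVP to ωB97M-V/def2-TZVP//B3LYP-D3(BJ)/def2-SVP raises the barrier, counted from the separated molecules, by 5.7 kcal/mol.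

Now the barriers themselves: on the geometries optimised at B3LYP-D3(BJ)/def2-SVP, the saddle point's and those of the minima on both sides, the barrier in electronic energy above the separated molecules in the gas phase comes to 7.3 kcal/mol at B3LYP-D3(BJ)/def2-SVP, 16.4 kcal/mol at B3LYP/def2-SVP, 12.4 kcal/mol at M06-2X/6-311+G(d,p), 8.0 kcal/mol at PBE0-D3(BJ)/def2-SVP, 13.0 kcal/mol at ωB97M-V/def2-TZVP and 12.6 kcal/mol at ωB97X-D/def2-SVP.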